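I start with what is drawn. One partner is `Br[C:4](=[CH2:1])[CH:9]=[O:8]`. C4 carries the bromine. C4 is doubly bonded to the methylene carbon C1 and singly bonded to C9, the aldehyde carbon, whose oxygen is O8. The chain I care about runs C1, C4, C9, O8. The other partner is `C1C[CH:6]=[CH:5]O1`, a five-membered ring with one oxygen. C5 sits next to that ring oxygen. C6 is the other end of the double bond, one atom further from it. The product is `Br[C:4]1=[CH:9][O:8][C@H:5]2OCC[C@H:6]2[CH2:1]1`.

Now the bonds. C1-C6 forms. O8-C5 forms. C4-C9 rises to a double bond. C1-C4 drops to a single bond, and C9-O8 and C6-C5 each do likewise. The reacting atoms form a ring of six at the transition state, and the arrangement is endo.

What would one say from the drawings alone? The forecaster reasoned that the bromine and the aldehyde group make the first partner an electron acceptor, with C1 expected to be its most electron-poor end. It reasoned that the ring oxygen pushes electron density onto C6. The forecaster thought that C5 would take on positive character. C6 should therefore attack C1, and the carbon-oxygen bond was expected to close afterwards. The forecaster pictured this without any intermediate, so a single saddle point was expected. It judged the partners electronically well matched, and the barrier should then be moderate. With one bond partly made and the other not, the forecaster concluded that the transition state would be central.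

I need conventions before I walk the path. For the energies, barriers are counted from the complex of the two partners; unless something else is named they are given in electronic energy, in the gas phase, at B3LYP-D3(BJ)/def2-SVP. For the bonds, by bond order is meant the Wiberg bond order in the IAO basis.

I step onto the climb and look at the two contacts between the partners. 24% into the stretch of the path in which the bonds change, the electronic energy at B3LYP-D3(BJ)/def2-SVP in the gas phase stands at 12.6 kcal/mol above the complex of the two partners; C1-C6 is 2.16 Å long (bond order 0.31), O8-C5 is 2.59 Å long (0.08).

Where is the top? I find that the transition state lies at 34% of the stretch of the path in which the bonds change. The climb comes out as a 14.4 kcal/mol barrier in electronic energy above the complex of the two partners at B3LYP-D3(BJ)/def2-SVP in the gas phase. On the same geometries the second method returns a 19.7 kcal/mol barrier in electronic energy above the complex of the two partners at ωB97M-V/def2-TZVP//B3LYP-D3(BJ)/def2-SVP in the gas phase. On the height, the blind forecast of 14.0 kcal/mol for the barrier in electronic energy above the complex of the two partners at B3LYP-D3(BJ)/def2-SVP in the gas phase lies 0.4 kcal/mol under the calculated value and counts as a hit. The blind forecast that the transition state would be central does not hold: judged by how far the bond changes have come, the transition state is early.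

I move on past the top and look at the oxygen end. What do O8 and C5 show there? 73% into the stretch of the path in which the bonds change, the electronic energy at B3LYP-D3(BJ)/def2-SVP in the gas phase stands at 1.4 kcal/mol above the complex of the two partners; C1-C6 is 1.57 Å long (bond order 0.93), O8-C5 is 2.03 Å long (0.48).

Two questions remain. As to the sequence, the blind forecast that C1-C6 would change before O8-C5 along the path holds: along the path O8-C5 lags behind C1-C6. And for the shape of the whole path, the forecast that the path would run in one stage holds: along the path the bonds change in one stage.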